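On the left of `C[C:5]([CH:4]=[CH2:8])=[CH2:3].C/[N:2]=[CH:1]/C1CC1>>C[C:5]1=[CH:4][CH2:8][C@H:1](C2CC2)[N:2](C)[CH2:3]1` the four diene carbons carry one group between them: a methyl on C5. C3 and C8 are plain methylene ends, and C3 is the end that stands next to the methyl-bearing carbon. The other partner has a methyl on N2, and C1 carries a cyclopropyl ring and one hydrogen. As drawn, from left to right, this step is a hetero-Diels-Alder reaction of a diene with a heterodienophile. Two bonds form, C8-C1 and C3-N2, and a ring of six atoms closes. C1-N2, C3-C5 and C4-C8 each drop to a single bond, and C4-C5 rises to a double bond, so the methyl on C5 ends up on the one double bond of the new ring.

When I plan around a step like this, I ask two plain questions. How high is the barrier? And when somebody quotes one number for it, what kind of energy is that, and counted from where?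

We need a common footing for the numbers: unless something else is named, an energy here is an electronic energy at ωB97M-V/def2-TZVP on geometries from B3LYP-D3(BJ)/def2-SVP in the gas phase and a barrier is counted from the separated molecules. On that footing the calculation places this saddle point at a barrier of 27.2 kcal/mol above the separated molecules, in electronic energy at ωB97M-V/def2-TZVP//B3LYP-D3(BJ)/def2-SVP in the gas phase. The same saddle point can be quoted in other kinds of energy. The first entry on that ladder is a barrier of 28.8 kcal/mol above the separated molecules, in electronic energy with zero-point energy at ωB97M-V/def2-TZVP//B3LYP-D3(BJ)/def2-SVP in the gas phase. Next comes a barrier of 28.1 kcal/mol above the separated molecules, in enthalpy at ωB97M-V/def2-TZVP//B3LYP-D3(BJ)/def2-SVP in the gas phase.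

The quantity that goes into a rate is the work needed, at a set temperature, to bring the starting material up to the transition state, with the entropy change counted in. The ladder continues with a barrier of 41.8 kcal/mol above the separated molecules, in free energy (harmonic, 1 atm) at ωB97M-V/def2-TZVP//B3LYP-D3(BJ)/def2-SVP in the gas phase. A second treatment of the vibrations gives a barrier of 42.3 kcal/mol above the separated molecules, in free energy (low modes after Grimme, 1 atm) at ωB97M-V/def2-TZVP//B3LYP-D3(BJ)/def2-SVP in the gas phase. A change of standard state then gives a barrier of 40.4 kcal/mol above the separated molecules, in free energy (low modes after Grimme, 1 M) at ωB97M-V/def2-TZVP//B3LYP-D3(BJ)/def2-SVP in the gas phase.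

Up to here every count has started from two separate molecules. The two partners can also sit side by side as a complex at the reactant end of the path, and that minimum is a starting point of its own. From there the calculation finds a barrier of 28.4 kcal/mol above the complex of the two partners, in electronic energy at ωB97M-V/def2-TZVP//B3LYP-D3(BJ)/def2-SVP in the gas phase. The matching free-energy figure is a barrier of 31.9 kcal/mol above the complex of the two partners, in free energy (low modes after Grimme, 1 M) at ωB97M-V/def2-TZVP//B3LYP-D3(BJ)/def2-SVP in the gas phase. How far apart do the two zeros lie? Counted from the complex of the two partners the barrier in electronic energy at B3LYP-D3(BJ)/def2-SVP in the gas phase is 2.3 kcal/mol higher than counted from the separated molecules. One caution: in a basis of this size each partner borrows the other's basis functions once the two are close, which lowers the complex and the transition state by a few kcal/mol against the separated molecules (basis-set superposition).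

Where does the step lead? The path shows a reaction energy of -24.4 kcal/mol between the minima at the two ends of the path, in electronic energy at B3LYP-D3(BJ)/def2-SVP in the gas phase. It also shows a reaction energy of -25.4 kcal/mol between the minima at the two ends of the path, in electronic energy at ωB97M-V/def2-TZVP//B3LYP-D3(BJ)/def2-SVP in the gas phase.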